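`C/[C:8](=C/O)[CH2:6][CH2:4][NH:5]N`

Three bonds of the drawn structures are at stake in this step. N5-C8 forms, while C6-C8 breaks and C4-N5 breaks. The reactant `C/[C:8](=C/O)[CH2:6][CH2:4][NH:5]N` carries a two-carbon tether, C6 and C4, between the alkene carbon C8 and the hydrazine nitrogen N5. In the products that tether has left as `[CH2:6]=[CH2:4]`, where C4-C6 rises to a double bond, and N5 is attached directly to C8 in `C/[C:8](=C/O)[NH:5]N`. The whole change reads `C/[C:8](=C/O)[CH2:6][CH2:4][NH:5]N>>[CH2:6]=[CH2:4].C/[C:8](=C/O)[NH:5]N`. At the saddle point the reacting atoms N5, C8, C6 and C4 form a ring of four atoms.

The methyl group, the hydroxyl-bearing alkene carbon and the terminal amino group appear unchanged on both sides of the equation, so the case reduces to an extrusion of the tether from between two atoms that then join. For a review of computed barriers the interest lies elsewhere. The saddle point and the minima on both sides were optimised at a single level, and every other level enters as a single point on those structures. How does the barrier respond when the level is exchanged? How high is it at each level? A convention is needed before any energy is quoted: the level is B3LYP-D3(BJ)/def2-SVP in the gas phase and the energies are given in electronic energy, unless something else is named; a barrier is counted from the minimum at the reactant end of the path.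

The shifts are taken in turn, starting from the level of the geometries. For the first of the other levels, set against B3LYP-D3(BJ)/def2-SVP, M06-2X/def2-TZVP//B3LYP-D3(BJ)/def2-SVP raises the barrier, counted from the minimum at the reactant end of the path, by 2.0 kcal/mol, both in electronic energy in the gas phase. For the second, set against B3LYP-D3(BJ)/def2-SVP, ωB97M-V/def2-TZVP//B3LYP-D3(BJ)/def2-SVP raises the barrier, counted from the minimum at the reactant end of the path, by 1.9 kcal/mol, both in electronic energy in the gas phase. These statements concern this one saddle point and these levels only.

As for the barriers themselves, in the same sequence of levels, with the saddle point and the minima on both sides kept as optimised at B3LYP-D3(BJ)/def2-SVP, the barrier in electronic energy above the minimum at the reactant end of the path in the gas phase comes to 80.8 kcal/mol at B3LYP-D3(BJ)/def2-SVP, 82.8 kcal/mol at M06-2X/def2-TZVP and 82.7 kcal/mol at ωB97M-V/def2-TZVP.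

The reaction energies form a separate matter. The calculation yields a reaction energy of 18.9 kcal/mol in electronic energy between the minima at the two ends of the path at B3LYP-D3(BJ)/def2-SVP in the gas phase. The first single-point level returns a reaction energy of 18.6 kcal/mol in electronic energy between the minima at the two ends of the path at M06-2X/def2-TZVP//B3LYP-D3(BJ)/def2-SVP in the gas phase. For the remaining level the result is a reaction energy of 18.8 kcal/mol in electronic energy between the minima at the two ends of the path at ωB97M-V/def2-TZVP//B3LYP-D3(BJ)/def2-SVP in the gas phase.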